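The question is how high the barrier of the step `C/[C:7](c1ccc(Cl)cc1)=[S+:6]\[O-:5].N#C[C:1]#[C:4]C#N>>C[C@@:7]1(c2ccc(Cl)cc2)[S:6][O:5][C:4](C#N)=[C:1]1C#N` is, and what that number depends on.

In `C/[C:7](=[S+:6]\[O-:5])c1ccc(Cl)cc1`, C7 carries a methyl group and a chlorophenyl ring and is double-bonded to S6, and S6 in turn bears O5, which has the formal negative charge. In `N#C[C:1]#[C:4]C#N`, C1 and C4 are joined by a triple bond, and each of them carries a cyano group. Two bonds form: C7-C1 and O5-C4. C7-S6 drops to a single bond, and C1-C4 goes from triple to double as drawn. This yields `C[C@@:7]1(c2ccc(Cl)cc2)[S:6][O:5][C:4](C#N)=[C:1]1C#N`, whose five-membered ring holds C7, S6, O5, C4 and C1. As drawn, from left to right, this step is a 1,3-dipolar cycloaddition of a sulfine (a thiocarbonyl oxide) to an alkyne.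

From the structures one would expect the two cyano groups to make the alkyne a strongly electron-poor partner for the sulfine. The forecaster expected the methyl and aryl groups on C7 to raise the barrier somewhat. It reasoned that electronic activation by the cyano groups should keep that cost in check. For the reaction energy, the forecaster reasoned that two pi bonds would become two sigma bonds. One might expect the product alkene to gain conjugation with both cyano groups, but that is mistaken, as the starting alkyne is already conjugated with both. The forecaster thought the weak sulfur-oxygen single bond should temper the energy released.

Now the height of the climb needs a convention. The level is ωB97M-V/def2-TZVP//B3LYP-D3(BJ)/def2-SVP in the gas phase and the energies are given in electronic energy, unless something else is named; a barrier is counted from the separated molecules. The calculation finds a 15.4 kcal/mol barrier in electronic energy above the separated molecules at ωB97M-V/def2-TZVP//B3LYP-D3(BJ)/def2-SVP in the gas phase. The blind forecast of 13.0 kcal/mol for the barrier in electronic energy above the separated molecules at ωB97M-V/def2-TZVP//B3LYP-D3(BJ)/def2-SVP in the gas phase came out 2.4 kcal/mol too low.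

A second starting point is the complex of the two partners at the reactant end of the path. Counted from there, the step has a 20.8 kcal/mol barrier in electronic energy above the complex of the two partners at ωB97M-V/def2-TZVP//B3LYP-D3(BJ)/def2-SVP in the gas phase. For the method that produced the geometries, counted from the complex of the two partners the barrier in electronic energy at B3LYP-D3(BJ)/def2-SVP in the gas phase is 8.6 kcal/mol higher than counted from the separated molecules. Keep basis-set superposition in mind: with a double-zeta basis, partners that sit close use each other's basis functions, so the complex and the saddle point both come out a few kcal/mol too low relative to the separated molecules.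

The method is the next thing to vary, with the geometries held fixed. On the geometries optimised at B3LYP-D3(BJ)/def2-SVP, the saddle point's and those of the minima on both sides, the barrier in electronic energy above the separated molecules in the gas phase comes to 6.6 kcal/mol at B3LYP-D3(BJ)/def2-SVP, 5.7 kcal/mol at PBE0-D3(BJ)/def2-SVP, 13.3 kcal/mol at ωB97X-D/6-311+G(d,p), 18.9 kcal/mol at ωB97X-D/def2-TZVP and 15.4 kcal/mol at ωB97M-V/def2-TZVP. Set against B3LYP-D3(BJ)/def2-SVP, PBE0-D3(BJ)/def2-SVP//B3LYP-D3(BJ)/def2-SVP moves the barrier, counted from the separated molecules, by 0.9 kcal/mol, which counts as about the same, both in electronic energy in the gas phase. Next, set against B3LYP-D3(BJ)/def2-SVP, ωB97X-D/6-311+G(d,p)//B3LYP-D3(BJ)/def2-SVP raises the barrier, counted from the separated molecules, by 6.7 kcal/mol, both in electronic energy in the gas phase. Last, set against B3LYP-D3(BJ)/def2-SVP, ωB97X-D/def2-TZVP//B3LYP-D3(BJ)/def2-SVP raises the barrier, counted from the separated molecules, by 12.3 kcal/mol, both in electronic energy in the gas phase.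

The continuum models of the two solvents come at the end. Going from the gas phase to a conductor-like polarizable continuum model of acetonitrile at B3LYP-D3(BJ)/def2-SVP, in electronic energy, moves the barrier, counted from the separated molecules, by 0.6 kcal/mol, which counts as about the same, and going from the gas phase to the SMD (solvation model based on density) continuum model of acetonitrile at B3LYP-D3(BJ)/def2-SVP, in electronic energy, moves the barrier, counted from the separated molecules, by 0.6 kcal/mol, which counts as about the same. Going from the gas phase to a conductor-like polarizable continuum model of toluene at B3LYP-D3(BJ)/def2-SVP, in electronic energy, moves the barrier, counted from the separated molecules, by 0.3 kcal/mol, which counts as about the same, and going from the gas phase to the SMD (solvation model based on density) continuum model of toluene at B3LYP-D3(BJ)/def2-SVP, in electronic energy, moves the barrier, counted from the separated molecules, by 0.8 kcal/mol, which counts as about the same.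

Where does the step lead? The path ends with a reaction energy of -44.4 kcal/mol in electronic energy between the minima at the two ends of the path at ωB97M-V/def2-TZVP//B3LYP-D3(BJ)/def2-SVP in the gas phase. The same minima also have a reaction energy of -45.1 kcal/mol in electronic energy between the minima at the two ends of the path at B3LYP-D3(BJ)/def2-SVP in the gas phase. The step also has a reaction energy of -49.9 kcal/mol in electronic energy between the separate, relaxed molecules of the two sides at ωB97M-V/def2-TZVP//B3LYP-D3(BJ)/def2-SVP in the gas phase. The blind forecast of -42.0 kcal/mol for the reaction energy in electronic energy between the separate, relaxed molecules of the two sides at ωB97M-V/def2-TZVP//B3LYP-D3(BJ)/def2-SVP in the gas phase came out 7.9 kcal/mol too high.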